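Reading the groups off the drawing: `CC(C)OC[C:6]#[CH:9].C[BH:3]C>>CC(C)OC/[CH:6]=[CH:9]/[B:3](C)C`. The left partner is an ether with a carbon-carbon triple bond at the end of its chain. C9 is the chain end and carries one hydrogen. C6, its partner in the triple bond, carries a methylene group, and that methylene is bonded to the ether oxygen, which carries an isopropyl group on its other side. The oxygen stands one carbon away from C6 and two carbons away from C9. The right partner is dimethylborane, a neutral molecule with one boron atom: B3 carries two methyl groups and the hydrogen H3, three substituents in all. Now the reacting atoms. In one step, C9-B3 forms, C6-H3 forms, and B3-H3 breaks, which moves H3 from boron over to carbon. In the product, C6 and C9 share a double bond in place of the triple bond, C9 bears the boron, and C6 bears the former H3. As drawn, the boron and the methylene carbon stand on opposite sides of that double bond.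

32 reactions that we have computed ourselves make up a card (a summary in numbers, counted over reactions of one class) of this reaction's class: each is, as drawn, a hydroboration of an alkyne by a free monomeric borane, boron and hydrogen adding to one side over four centres; they all pair a terminal alkyne with dimethylborane, or methoxyethyne with catecholborane; of each the card counts the path that forms the new stereogenic double bond in the (E) form. At ωB97M-V/def2-TZVP//B3LYP-D3(BJ)/def2-SVP in the gas phase, all energies are electronic; a barrier counts from the separated molecules. The card's barriers have a median of 1.6 kcal/mol; eight of ten lie between 0.0 kcal/mol and 3.4 kcal/mol. With each member left out in turn, the median of the others misses its barrier by 1.6 kcal/mol on the mean and comes within two kcal/mol for 84% of them. Left out in its turn, this reaction is given 1.6 kcal/mol. This reaction's barrier from the calculation itself is 1.8 kcal/mol. Held against the range that eight in ten of the card's barriers fill, this barrier lies inside it. The estimate is 0.2 kcal/mol too low; this miss is smaller than the card's mean error, 1.6 kcal/mol. At the saddle point, for C9-B3 eight of ten of the card's reactions have 1.74 Å to 1.82 Å, the card estimates 1.77 Å, and the calculation gives 1.77 Å; for C6-H3 eight of ten of the card's reactions have 1.85 Å to 1.97 Å, the card estimates 1.87 Å, and the calculation gives 1.85 Å; for B3-H3 eight of ten of the card's reactions have 1.23 Å to 1.25 Å, the card estimates 1.25 Å, and the calculation gives 1.25 Å.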